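The bonds to make and break can be read straight off `CCC[C:7]1([C:6](=O)[N-:9][Cl:5])CCC1>>CCC[C:7]1([N:9]=[C:6]=O)CCC1.[Cl-:5]`: C7-N9 forms, while C7-C6 and N9-Cl5 break. As drawn, from left to right, this step is a Hofmann rearrangement of an N-haloamide anion to an isocyanate and a halide ion. Now look at what surrounds those atoms. The starting anion has a four-membered carbon ring and a propyl chain. Both are attached at C7, which also holds the carbonyl carbon C6. C7 has to swap C6 for N9 as a partner. N9 carries the formal negative charge and the chlorine, Cl5, which goes off as chloride. C6-N9 rises to a double bond, and C6 keeps its oxygen in the isocyanate.

That leaves some practical questions. Is there an intermediate on the way, or does everything happen in one go? How far has each bond got at the transition state? Which of the three has moved the furthest?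

On the first of these, the path runs in one stage. Start with the anion itself, which has C7-C6 measuring 1.54 Å at the reactant end of the path and N9-Cl5 measuring 1.82 Å. The optimised saddle point has a single imaginary frequency of 416i cm-1 and C7-N9 at 2.16 Å and C7-C6 at 1.72 Å and N9-Cl5 at 2.41 Å at the transition state. For what comes next, charges are IAO charges and bond orders are Wiberg bond orders in the IAO basis, at B3LYP-D3(BJ)/ma-def2-SVP (with p functions on hydrogen). C7-N9 stands at 22% of its change in bond order at the transition state, C7-C6 stands at 37% of its change in bond order, and N9-Cl5 stands at 64% of its change in bond order. Along the path C7-N9 lags behind N9-Cl5, and the transition state is central.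

How much negative charge has reached the chlorine by this point? The calculation places a charge of -0.16 e on Cl5 at the reactant end of the path and a charge of -0.71 e on Cl5 at the transition state. For the nitrogen, it places a charge of -0.53 e on N9 at the reactant end of the path and a charge of -0.34 e on N9 at the transition state.

Last, how high is the climb, and where does the step end? What follows is electronic energy at ωB97M-V/def2-TZVP on geometries from B3LYP-D3(BJ)/ma-def2-SVP (with p functions on hydrogen) in a conductor-like polarizable continuum model of water, with each barrier counted from the minimum at the reactant end of the path, wherever nothing else is named; the geometries were optimised in that medium too. The step has a 20.1 kcal/mol barrier in electronic energy above the minimum at the reactant end of the path at ωB97M-V/def2-TZVP//B3LYP-D3(BJ)/ma-def2-SVP (with p functions on hydrogen) in a conductor-like polarizable continuum model of water. It finishes with a -41.3 kcal/mol reaction energy in electronic energy between the minima at the two ends of the path at ωB97M-V/def2-TZVP//B3LYP-D3(BJ)/ma-def2-SVP (with p functions on hydrogen) in a conductor-like polarizable continuum model of water.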